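In `CC[C:2]1=[CH:6][C@@H:1](C)[C:9](=[O:5])[CH2:3]1>>CC[C:2](/[CH:6]=[CH:1]\C)=[CH2:3].[C-:9]#[O+:5]` the bonds to sort out are these: C1-C9 and C3-C9 break, C1-C6 rises to a double bond, C2-C3 rises to a double bond, C6-C2 drops to a single bond, and C9-O5 rises to a triple bond. The step drawn here, read from left to right, is a cheletropic loss of carbon monoxide from a cyclic ketone to a diene.

Start with the ketone, `CC[C:2]1=[CH:6][C@@H:1](C)[C:9](=[O:5])[CH2:3]1`. It is a ring of five atoms with one carbon-carbon double bond in it. Walk round it with the labels. C9 is the carbonyl carbon, with O5 as its oxygen, and its two ring neighbours are C1 and C3. C3 is a methylene group that joins C9 to C2. C2 carries an ethyl group and is double-bonded to C6. C6 bears one hydrogen and links on to C1. C1 bears one hydrogen and a methyl group, and it is the one stereocentre in the ring.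

Both ring bonds at C9 break, so the carbonyl unit leaves the ring whole. C9 and O5 go off as carbon monoxide, `[C-:9]#[O+:5]`, with C9-O5 as its triple bond. That molecule is drawn with formal charges, minus on C9 and plus on O5, and every other atom in the step carries none. One molecule goes in, and two come out.

What remains is a chain of four carbons, C3, C2, C6 and C1, in the diene `[CH2:3]=[C:2](/[CH:6]=[CH:1]\C)CC`. C3 is now a methylene end, double-bonded to C2. C2 keeps its ethyl group and is joined by a single bond to C6. C6 and C1 make up the other double bond, and C1 keeps its methyl group and its hydrogen, but it is a stereocentre no longer. The double bond between C6 and C1 is drawn cis, with C2 and the methyl group on the same side. The two alkyl groups end up on different kinds of carbon: the ethyl group on an inner carbon of the diene, the methyl group on an outer one. No hydrogen moves anywhere: C6 and C1 hold one each and C3 holds two, on both sides of the arrow.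

How far a bond has come means the share that it has made of its change in Wiberg bond order between the path's two ends; energies are electronic, at B3LYP-D3(BJ)/def2-SVP, in the gas phase, counted from the minimum at the reactant end of the path. This step's barrier is 56.9 kcal/mol and its reaction energy +28.9 kcal/mol. The saddle point in numbers: C1-C9 2.11 Å (bond order 0.39) and C3-C9 2.19 Å (bond order 0.37). On the mean the two breaking bonds have come 60% of their way at the saddle point; the 333 steps of its class computed alike show a median of 58%, eight of ten between 56% and 60%: this step lies at the upper edge of that span. Of these steps the half with a reaction energy of +28.4 kcal/mol or under has its saddle points at a median of 57%, the other half at 58%: in this class the two halves do not part clearly; this step is of the more uphill half. Three classes, computed alike and ordered by their median reaction energies, each with that median and, behind it, the median of how far the bonds have come at its saddle points: 57 steps of the kind a 1,3-dipolar cycloaddition of an azomethine imine to an alkyne: -58.7 kcal/mol, 24%; 162 steps of the kind a [3,3]-sigmatropic rearrangement of an allylic cyanate or thiocyanate to an isocyanate or isothiocyanate: -29.8 kcal/mol, 38%; this step's own class, 333 steps: +28.4 kcal/mol, 58%.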